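`C[C:2]1=[C:8](c2ccccc2)[C@H:5]2[O:9][C:7](=O)[C@:3]1(Cl)[CH:6]=[CH:10]2>>O=[C:7]=[O:9].C[c:2]1[c:3](Cl)[cH:6][cH:10][cH:5][c:8]1-c1ccccc1`

`C[C:2]1=[C:8](C(F)(F)F)[C@H:5]2[O:9][C:7](=O)[C@:3]1(Cl)[CH:6]=[CH:10]2>>O=[C:7]=[O:9].C[c:2]1[c:3](Cl)[cH:6][cH:10][cH:5][c:8]1C(F)(F)F`

Each of the two reactions drawn here, read from left to right, is a retro-Diels-Alder loss of carbon dioxide from the bicyclic adduct of a 2-pyrone and an alkyne.

The phenyl member and the trifluoromethyl member share one bicyclic frame and one set of labels. Two bridgehead carbons, C3 and C5, are linked by three bridges of two atoms each: C2 and C8, joined by a double bond; C6 and C10, also joined by a double bond; and the lactone unit, made up of the carbonyl carbon C7 and the ring oxygen O9. C3 carries a chlorine atom and C2 a methyl group.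

In both reactions two bonds break, C3-C7 and C5-O9, and no bond forms. C7 departs with O9 and its carbonyl oxygen as carbon dioxide, and O9-C7 rises to a double bond. The carbons C2, C3, C6, C10, C5 and C8 stay in one ring, drawn as a benzene ring in the product.

The one group that is changed stands on C8: a phenyl ring in the phenyl member, a trifluoromethyl group in the trifluoromethyl member. C8 is an end of neither breaking bond. It is bonded directly to C5, an end of C5-O9, and lies two bonds from C3, an end of C3-C7.

The products are carbon dioxide in both reactions and a substituted benzene with chlorine on C3, methyl on C2 and the varied group on C8; for the phenyl member this arene is a biaryl joined through C8.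

All barriers here are electronic energies in the gas phase; both members' barriers are counted from the reactant at its lowest located minimum; both levels use one set of geometries, optimised at B3LYP-D3(BJ)/def2-SVP; at 1.0 kcal/mol or less a gap counts as too close to call.

At B3LYP/def2-SVP, the phenyl member has a barrier of 15.6 kcal/mol and the trifluoromethyl member one of 14.3 kcal/mol: the two lie 1.3 kcal/mol apart, and the trifluoromethyl member has the lower barrier.

The phenyl member's barrier stands at 15.2 kcal/mol and the trifluoromethyl member's at 14.0 kcal/mol at B3LYP-D3(BJ)/def2-SVP; the gap is 1.2 kcal/mol, and the lower barrier is the trifluoromethyl member's.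

The phenyl member's barrier moves by -0.4 kcal/mol from B3LYP/def2-SVP to B3LYP-D3(BJ)/def2-SVP, the trifluoromethyl member's by -0.3 kcal/mol; the gap between the two, counted as the trifluoromethyl member's barrier less the phenyl member's, changes from -1.3 kcal/mol to -1.2 kcal/mol, by 0.1 kcal/mol.

With 329 pairs of 247 reactions of this class counted, a barrier's move has a median size of 0.3 kcal/mol, a gap's move one of 0.1 kcal/mol, and eight of ten gaps move by no more than 0.3 kcal/mol; where the gap is called at B3LYP/def2-SVP, in 126 pairs, the order holds at B3LYP-D3(BJ)/def2-SVP in 116, turns in none and is too close to call in 10; the class's count takes in this pair too.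

Turning to a further pair of the class, what the gap is at B3LYP/def2-SVP serves as the estimate at B3LYP-D3(BJ)/def2-SVP, and eight of ten stay within 0.3 kcal/mol of that; a barrier by itself moves by 0.3 kcal/mol in the median, at least twice as far as a gap (0.1 kcal/mol); none of these numbers says how accurate either level is.

This pair's gap moves by 0.1 kcal/mol, within the allowance of 0.3 kcal/mol; the pair's order holds: the trifluoromethyl member has the lower barrier at B3LYP/def2-SVP and at B3LYP-D3(BJ)/def2-SVP.

How often such an estimate holds was counted on some computed cases of the class; for further cases it may hold less often.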